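Groups, straight off the drawing in `C[C:9]1(C)[O:7][CH:2]=[C:3]1c1ccco1>>C[C:9](C)=[C:3](c1ccco1)[CH:2]=[O:7]`: two methyls on C9, a furan ring on C3, joined through the furan carbon next to its oxygen, and one hydrogen on C2, while O7 carries no group at all. The starting molecule is a four-membered ring of one oxygen and three carbons: O7 is joined to C2 and C9, C3 is joined to C2 and C9, and the ring's one double bond runs between C2 and C3. That leaves C9 as the one saturated ring carbon, with C3 as its alkene neighbour. The one bond that goes is O7-C9: it breaks, and the ring opens between the oxygen and the dimethyl carbon. O7-C2 rises to a double bond, and C2 ends as an aldehyde carbon that keeps its hydrogen. C2-C3 drops to a single bond. C3-C9 rises to a double bond: the product is an open chain, with C3 bearing the aldehyde group and the furan ring at one end of a new alkene and C9 bearing the methyls at the other. The numbers of 58 reactions of our own computing, each, as drawn, a four-electron ring opening of a 2H-oxete, stand together on a card (a summary in numbers, counted over reactions of one class) of this reaction's class; without exception they start from 2H-oxete, 3-methyl-2H-oxete, or a 2,2-dimethyl-2H-oxete with a group at position 3. Measured from the minimum at the reactant end of the path, every barrier here is an electronic energy at ωB97M-V/def2-TZVP//B3LYP-D3(BJ)/def2-SVP in the gas phase. With 27.9 kcal/mol as their median, eight of ten of the card's barriers fall between 25.6 kcal/mol and 30.1 kcal/mol. With each member left out in turn, the median of the others misses its barrier by 1.4 kcal/mol on the mean and comes within two kcal/mol for 76% of them. Made without this reaction, the estimate is 28.0 kcal/mol. This reaction's barrier from the calculation itself is 27.5 kcal/mol. Of the card's barriers eight in ten fill a range, and this one lies inside it. Estimate and calculation lie 0.5 kcal/mol apart, the estimate too high; on the mean the card errs by 1.4 kcal/mol, so this miss is the smaller. At the saddle point, for O7-C9 eight of ten of the card's reactions have 2.06 Å to 2.12 Å, the card estimates 2.09 Å, and the calculation gives 2.09 Å.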